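`C[C:9]([O:6][C@@H:2](C(=O)C(F)(F)F)[CH:7]=[CH2:8])=[CH2:5]`

Before any barrier is quoted, it is worth asking which atoms take part. At the saddle point the reacting atoms form a ring of six, C5, C9, O6, C2, C7 and C8, in a chair shape. The starting molecule is `C[C:9]([O:6][C@@H:2](C(=O)C(F)(F)F)[CH:7]=[CH2:8])=[CH2:5]`. In it O6 links C9 to C2; C9 carries a methyl group and the methylene end C5, while C2 carries the trifluoroacetyl group and the vinyl group made of C7 and C8.

What has to change to reach `C[C:9](=[O:6])[CH2:5][CH2:8]/[CH:7]=[CH:2]/C(=O)C(F)(F)F`? C5-C8 forms as a new bond between the two methylene ends. O6-C2 breaks. C9-O6 rises to a double bond, and so does C2-C7. C5-C9 drops to a single bond, and C7-C8 drops to a single bond as well. One bond forms and one breaks, and the product is an open chain with a methyl ketone at one end and the trifluoromethyl ketone at the other.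

How high is the saddle point, and how much does the answer depend on the level named beside it? A convention is needed before any energy: what follows is electronic energy at B3LYP-D3(BJ)/def2-SVP in the gas phase wherever nothing else is named, with each barrier counted from the reactant at its lowest located minimum. The saddle point and both minima were optimised there, and every other level is a single point on those structures.

For this chair the calculation finds a barrier of 24.1 kcal/mol in electronic energy above the reactant at its lowest located minimum at B3LYP-D3(BJ)/def2-SVP in the gas phase. What does the same method say with the other basis set? It yields a barrier of 22.0 kcal/mol in electronic energy above the reactant at its lowest located minimum at B3LYP-D3(BJ)/def2-TZVP//B3LYP-D3(BJ)/def2-SVP in the gas phase. Next in line stands a barrier of 25.1 kcal/mol in electronic energy above the reactant at its lowest located minimum at PBE0-D3(BJ)/def2-TZVP//B3LYP-D3(BJ)/def2-SVP in the gas phase. The remaining two levels bring a barrier of 31.1 kcal/mol in electronic energy above the reactant at its lowest located minimum at ωB97X-D/def2-SVP//B3LYP-D3(BJ)/def2-SVP in the gas phase and a barrier of 29.2 kcal/mol in electronic energy above the reactant at its lowest located minimum at ωB97X-D/def2-TZVP//B3LYP-D3(BJ)/def2-SVP in the gas phase.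

Where does the product lie? At the geometry's own level the step has a -26.4 kcal/mol reaction energy in electronic energy between the separate, relaxed molecules of the two sides at B3LYP-D3(BJ)/def2-SVP in the gas phase. The single points return a -27.2 kcal/mol reaction energy in electronic energy between the separate, relaxed molecules of the two sides at B3LYP-D3(BJ)/def2-TZVP//B3LYP-D3(BJ)/def2-SVP in the gas phase, then a -28.5 kcal/mol reaction energy in electronic energy between the separate, relaxed molecules of the two sides at PBE0-D3(BJ)/def2-TZVP//B3LYP-D3(BJ)/def2-SVP in the gas phase. The last pair comes out as a -28.0 kcal/mol reaction energy in electronic energy between the separate, relaxed molecules of the two sides at ωB97X-D/def2-SVP//B3LYP-D3(BJ)/def2-SVP in the gas phase and a -28.6 kcal/mol reaction energy in electronic energy between the separate, relaxed molecules of the two sides at ωB97X-D/def2-TZVP//B3LYP-D3(BJ)/def2-SVP in the gas phase.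

Which way, and by how much, does each barrier differ from the starting value? In electronic energy in the gas phase, the change from B3LYP-D3(BJ)/def2-SVP to B3LYP-D3(BJ)/def2-TZVP//B3LYP-D3(BJ)/def2-SVP lowers the barrier, counted from the reactant at its lowest located minimum, by 2.1 kcal/mol. In electronic energy in the gas phase, the change from B3LYP-D3(BJ)/def2-SVP to ωB97X-D/def2-SVP//B3LYP-D3(BJ)/def2-SVP raises the barrier, counted from the reactant at its lowest located minimum, by 7.0 kcal/mol. In electronic energy in the gas phase, the change from B3LYP-D3(BJ)/def2-SVP to ωB97X-D/def2-TZVP//B3LYP-D3(BJ)/def2-SVP raises the barrier, counted from the reactant at its lowest located minimum, by 5.1 kcal/mol.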